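Every bond stays in place on both sides of this step. The atoms joined at the start are joined at the end, and the stereocentres keep their drawn arrangement. I draw the molecule: `CO[C@@H]1COCC[C@@H]1N[C@@H]1CC[C@:7](C(C)C)([N:4]2[CH2:1][CH2:6][N:5](C(=O)OC(C)(C)C)[CH2:2][CH2:3]2)C1`. What happens here is a piperazine ring moving out of its chair. I read that ring off the labels. It runs C1-C6-N5-C2-C3-N4 and closes from N4 back to C1. N4 and N5 face each other across it. C1, C6, C2 and C3 are plain methylene carbons, carrying hydrogens and nothing else. A neural network potential named OrbMol v2 supplied the structures and energies. Now the groups on the ring. N5 carries a tert-butoxycarbonyl group, with the carbonyl carbon bonded straight to that nitrogen. N4 carries C7, a ring carbon of a cyclopentane. C7 also holds an isopropyl group. Further along the cyclopentane, a secondary amine links to a tetrahydropyran bearing a methoxy group. I set that far end aside and watch the ring fold, with both nitrogen substituents carried along.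

The drawing leaves me with questions. Where does C7 stand at the start? What shapes do the minima take? What happens at each nitrogen on the way up? How tall is the barrier, and where does the end land?

C7 on N4 is equatorial in the starting chair. A chair stands at the start and a boat-like form at the end. The step stops before the other chair, which was not computed. I follow the climb. The sum of the three bond angles at N5 reads 360° at the top of the barrier, against about 355° in the chair and about 360° in the boat-like form. At the top of the barrier the angle sum at N4 comes to 336°; it is about 335° in the chair and about 340° in the boat-like form. Then I count. Barriers start from the first minimum, as gas-phase electronic energy, unless said otherwise. I reach a saddle point 6.8 kcal/mol above the start in electronic energy and note 7.1 kcal/mol as the free energy of activation at 298 K (low modes after Grimme). The path started from a single starting conformer. I also write down a return barrier of 2.4 kcal/mol in electronic energy. The second minimum sits 4.4 kcal/mol above the first in electronic energy. In free energy at 298 K the end lies at 4.3 kcal/mol against the start. The potential stands in for ωB97M-V in def2-TZVPD.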